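In the diazo partner `COC(=O)[CH:8]=[N+:4]=[N-:3]`, C8 carries one hydrogen and an ester group and is bonded to N4, and N3 stands at the end of the chain. In the alkene `COC(=O)C[C:9](C)=[CH2:7]`, C7 is a bare methylene end, while C9 carries a methyl group and a methylene group that leads to a second ester group. The step as drawn is `COC(=O)[CH:8]=[N+:4]=[N-:3].COC(=O)C[C:9](C)=[CH2:7]>>COC(=O)C[C@@:9]1(C)[N:3]=[N:4][C@H:8](C(=O)OC)[CH2:7]1`. The step drawn here, read from left to right, is a 1,3-dipolar cycloaddition of a diazo compound to an alkene. Two bonds form, C8-C7 and N3-C9, and the product contains a ring of five atoms. C8-N4 drops to a single bond, and so does C7-C9. In the calculated transition state, the carbonyl group of the ester on C8 is s-trans to the C8-N4 bond, and the reacting atoms form a ring of five atoms.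

The forecaster reasoned that the ester group on C8 would lower the nucleophilicity of the dipole. It reasoned that an alkene with only alkyl groups would offer no activation, so the two partners should be poorly matched. From that mismatch the forecaster expected a barrier above that of the same diazo ester with an electron-poor alkene. The forecaster reasoned that trading two pi bonds for two sigma bonds would make the step strongly downhill. It expected the loss of ester conjugation at C8 to temper that gain.

Unless something else is named, barriers are counted from the separated molecules and given in electronic energy, in the gas phase, at ωB97M-V/def2-TZVP//B3LYP-D3(BJ)/def2-SVP. The calculation finds a barrier of 17.4 kcal/mol in electronic energy above the separated molecules at ωB97M-V/def2-TZVP//B3LYP-D3(BJ)/def2-SVP in the gas phase. On the height of the climb, the blind forecast of 19.5 kcal/mol for the barrier in electronic energy above the separated molecules at ωB97M-V/def2-TZVP//B3LYP-D3(BJ)/def2-SVP in the gas phase came out 2.1 kcal/mol too high.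

Zero-point energy comes next, and the step then has a barrier of 18.4 kcal/mol in electronic energy with zero-point energy above the separated molecules at ωB97M-V/def2-TZVP//B3LYP-D3(BJ)/def2-SVP in the gas phase. The next quantity is the heat taken up at constant pressure on the way to the saddle point. This kind of energy gives a barrier of 17.9 kcal/mol in enthalpy above the separated molecules at ωB97M-V/def2-TZVP//B3LYP-D3(BJ)/def2-SVP in the gas phase. At B3LYP-D3(BJ)/def2-SVP in the gas phase, enthalpy in place of electronic energy moves the barrier, counted from the separated molecules, by 0.5 kcal/mol: the two values count as about the same. Free energy brings a barrier of 32.2 kcal/mol in free energy (harmonic, 1 atm) above the separated molecules at ωB97M-V/def2-TZVP//B3LYP-D3(BJ)/def2-SVP in the gas phase. At B3LYP-D3(BJ)/def2-SVP in the gas phase, free energy (harmonic, 1 atm) in place of electronic energy raises the barrier, counted from the separated molecules, by 14.8 kcal/mol. Treating the low modes after Grimme leads to a barrier of 32.8 kcal/mol in free energy (low modes after Grimme, 1 atm) above the separated molecules at ωB97M-V/def2-TZVP//B3LYP-D3(BJ)/def2-SVP in the gas phase. The standard state enters next, and the harmonic treatment comes to a barrier of 30.4 kcal/mol in free energy (harmonic, 1 M) above the separated molecules at ωB97M-V/def2-TZVP//B3LYP-D3(BJ)/def2-SVP in the gas phase. With the low modes after Grimme, that standard state yields a barrier of 30.9 kcal/mol in free energy (low modes after Grimme, 1 M) above the separated molecules at ωB97M-V/def2-TZVP//B3LYP-D3(BJ)/def2-SVP in the gas phase.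

The count may also start from the complex that the two partners form, and there the calculation has a barrier of 23.3 kcal/mol in electronic energy above the complex of the two partners at ωB97M-V/def2-TZVP//B3LYP-D3(BJ)/def2-SVP in the gas phase. Counted from the complex of the two partners the barrier in electronic energy at B3LYP-D3(BJ)/def2-SVP in the gas phase is 9.4 kcal/mol higher than counted from the separated molecules. Keep basis-set superposition in mind: with a double-zeta basis, partners that sit close use each other's basis functions, so the complex and the saddle point both come out a few kcal/mol too low relative to the separated molecules. Enthalpy from that complex amounts to a barrier of 22.4 kcal/mol in enthalpy above the complex of the two partners at ωB97M-V/def2-TZVP//B3LYP-D3(BJ)/def2-SVP in the gas phase. Free energy from the same complex stands at a barrier of 25.4 kcal/mol in free energy (harmonic, 1 atm) above the complex of the two partners at ωB97M-V/def2-TZVP//B3LYP-D3(BJ)/def2-SVP in the gas phase.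

The step ends with a reaction energy that comes to -36.0 kcal/mol in electronic energy between the separate, relaxed molecules of the two sides at ωB97M-V/def2-TZVP//B3LYP-D3(BJ)/def2-SVP in the gas phase. The blind forecast of -34.0 kcal/mol for the reaction energy in electronic energy between the separate, relaxed molecules of the two sides at ωB97M-V/def2-TZVP//B3LYP-D3(BJ)/def2-SVP in the gas phase came out 2.0 kcal/mol too high, which counts as a hit. The path has a reaction energy that comes to -29.2 kcal/mol in electronic energy between the minima at the two ends of the path at ωB97M-V/def2-TZVP//B3LYP-D3(BJ)/def2-SVP in the gas phase. The calculation also gives a reaction energy that comes to -19.9 kcal/mol in electronic energy between the minima at the two ends of the path at B3LYP-D3(BJ)/def2-SVP in the gas phase.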